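Three bonds change on our board, in `CO[Si:2]C.Clc1cccc([SiH3:9])c1>>CO[Si@@H:2](C)[SiH2:9]c1cccc(Cl)c1`: Si2-Si9 forms, Si2-H9 forms, and Si9-H9 breaks. Let us read the two ends slowly. On the left, Si2 carries a methoxy group and a methyl group and nothing else, so it has two bonds. Si9 carries a chlorophenyl ring and three hydrogens, and H9 is one of those three. On the right, Si2 carries four groups: the methoxy group, the methyl group, the former H9 and Si9. Si9 keeps its ring and two hydrogens.

As drawn, from left to right, this step is an insertion of a silylene into the Si-H bond of a hydrosilane.

We have one set of geometries for this step: the saddle point and the minima on both sides are optimised at B3LYP-D3(BJ)/def2-SVP, and every other level we use is a single point on those geometries. What barrier does each level give for this one saddle point? How far does that barrier differ from one level to another? And what reaction energy goes with each level?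

Before we write any energy down, we agree on the convention: energies are given in electronic energy at B3LYP-D3(BJ)/def2-SVP in the gas phase and a barrier is counted from the complex of the two partners, unless something else is named.

We take the single points one functional after another, and the opening one keeps the functional of the geometry's own level with another basis set. From B3LYP-D3(BJ)/def2-SVP to B3LYP-D3(BJ)/def2-TZVP//B3LYP-D3(BJ)/def2-SVP the barrier, counted from the complex of the two partners, falls by 2.7 kcal/mol; both barriers are in electronic energy in the gas phase. Now a second functional, with its own basis set. From B3LYP-D3(BJ)/def2-SVP to M06-2X/6-311+G(d,p)//B3LYP-D3(BJ)/def2-SVP the barrier, counted from the complex of the two partners, moves by 0.6 kcal/mol: the two values count as about the same; both barriers are in electronic energy in the gas phase. A third functional comes next, with the basis set of the opening single point. From B3LYP-D3(BJ)/def2-SVP to ωB97X-D/def2-TZVP//B3LYP-D3(BJ)/def2-SVP the barrier, counted from the complex of the two partners, falls by 5.3 kcal/mol; both barriers are in electronic energy in the gas phase.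

Those are the shifts, and we still owe the barriers themselves, in the same order. In the calculation, with the saddle point and the minima on both sides kept as optimised at B3LYP-D3(BJ)/def2-SVP, the barrier in electronic energy above the complex of the two partners in the gas phase comes to 15.7 kcal/mol at B3LYP-D3(BJ)/def2-SVP, 13.0 kcal/mol at B3LYP-D3(BJ)/def2-TZVP, 15.1 kcal/mol at M06-2X/6-311+G(d,p) and 10.4 kcal/mol at ωB97X-D/def2-TZVP.

Now the whole step, from one end of the path to the other. The computed step comes with a -31.3 kcal/mol reaction energy at B3LYP-D3(BJ)/def2-SVP in the gas phase, in electronic energy, between the minima at the two ends of the path. Beside it we write a -32.7 kcal/mol reaction energy at B3LYP-D3(BJ)/def2-TZVP//B3LYP-D3(BJ)/def2-SVP in the gas phase, in electronic energy, between the minima at the two ends of the path. The next line on the board carries a -32.1 kcal/mol reaction energy at M06-2X/6-311+G(d,p)//B3LYP-D3(BJ)/def2-SVP in the gas phase, in electronic energy, between the minima at the two ends of the path. The closing line carries a -37.2 kcal/mol reaction energy at ωB97X-D/def2-TZVP//B3LYP-D3(BJ)/def2-SVP in the gas phase, in electronic energy, between the minima at the two ends of the path.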